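`COC(=O)c1cccc([C:3]#[N+:5][S-:2])c1.CO[CH:1]=[CH2:7]`

I start with what is drawn. C3 carries the aryl ring, and that ring also carries the ester group. C3 is joined to N5, and N5 is joined to S2, which bears the negative charge as drawn. C1 carries the methoxy group, and C7 is the methylene end of the same double bond. The whole step: `COC(=O)c1cccc([C:3]#[N+:5][S-:2])c1.CO[CH:1]=[CH2:7]>>COC(=O)c1cccc([C:3]2=[N:5][S:2][C@H:1](OC)[CH2:7]2)c1`. The step drawn here, read from left to right, is a 1,3-dipolar cycloaddition of a nitrile sulfide to an alkene.

I fix what has to change. C3-C7 forms. S2-C1 forms. C7-C1 drops to a single bond. C3-N5 is drawn triple on the left and double on the right. The product holds a five-membered ring, with the methoxy group on the carbon bonded to sulfur.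

How high should the climb be? The forecaster reasoned that the dipole was a high-energy and weakly bound partner. It reasoned that a very electron-rich alkene and a favourable polarity should keep the barrier low. And how far down should the step go? The forecaster argued that a carbon-carbon pi bond and a weak nitrogen-sulfur bond would give way to two strong new bonds, but it was mistaken about the nitrogen-sulfur bond, which stays in the product while a carbon-nitrogen pi bond is lost instead. It concluded that destroying an unstable dipole should make the step strongly exothermic.

Now I need a number, and I commit to one convention. Barriers are counted from the separated molecules; unless something else is named they are given in electronic energy, in the gas phase, at ωB97M-V/def2-TZVP//B3LYP-D3(BJ)/def2-SVP. The calculation gives an 8.7 kcal/mol barrier in electronic energy above the separated molecules at ωB97M-V/def2-TZVP//B3LYP-D3(BJ)/def2-SVP in the gas phase. The blind forecast of 10.0 kcal/mol for the barrier in electronic energy above the separated molecules at ωB97M-V/def2-TZVP//B3LYP-D3(BJ)/def2-SVP in the gas phase came out 1.3 kcal/mol too high, which counts as a hit.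

That is the bare value, and I go through the other kinds of energy one at a time. Zero-point energy is the energy that a molecule's vibrations keep even in their lowest state. With that term I have a 9.2 kcal/mol barrier in electronic energy with zero-point energy above the separated molecules at ωB97M-V/def2-TZVP//B3LYP-D3(BJ)/def2-SVP in the gas phase.

Enthalpy is my next stop. Here I write down a 9.0 kcal/mol barrier in enthalpy above the separated molecules at ωB97M-V/def2-TZVP//B3LYP-D3(BJ)/def2-SVP in the gas phase.

Free energy comes after that. I note a 21.3 kcal/mol barrier in free energy (harmonic, 1 atm) above the separated molecules at ωB97M-V/def2-TZVP//B3LYP-D3(BJ)/def2-SVP in the gas phase.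

Now the low modes. Their treatment gives a 22.2 kcal/mol barrier in free energy (low modes after Grimme, 1 atm) above the separated molecules at ωB97M-V/def2-TZVP//B3LYP-D3(BJ)/def2-SVP in the gas phase.

Then the standard state. I take a 19.4 kcal/mol barrier in free energy (harmonic, 1 M) above the separated molecules at ωB97M-V/def2-TZVP//B3LYP-D3(BJ)/def2-SVP in the gas phase.

I go back to electronic energy, keep the geometries and swap the level. On the geometries optimised at B3LYP-D3(BJ)/def2-SVP, the saddle point's and those of the minima on both sides, the barrier in electronic energy above the separated molecules in the gas phase comes to 3.3 kcal/mol at B3LYP-D3(BJ)/def2-SVP, 10.1 kcal/mol at M06-2X/def2-TZVP, 9.8 kcal/mol at ωB97X-D/def2-TZVP and 8.7 kcal/mol at ωB97M-V/def2-TZVP.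

The medium is my last variation. Going from the gas phase to the SMD (solvation model based on density) continuum model of acetonitrile at B3LYP-D3(BJ)/def2-SVP, in electronic energy, raises the barrier, counted from the separated molecules, by 2.0 kcal/mol. Going from the gas phase to the SMD (solvation model based on density) continuum model of toluene at B3LYP-D3(BJ)/def2-SVP, in electronic energy, raises the barrier, counted from the separated molecules, by 1.5 kcal/mol.

Where does the step lead? The step has a -45.2 kcal/mol reaction energy in electronic energy between the minima at the two ends of the path at ωB97M-V/def2-TZVP//B3LYP-D3(BJ)/def2-SVP in the gas phase. I finish with a -51.6 kcal/mol reaction energy in electronic energy between the separate, relaxed molecules of the two sides at ωB97M-V/def2-TZVP//B3LYP-D3(BJ)/def2-SVP in the gas phase. The blind forecast of -48.0 kcal/mol for the reaction energy in electronic energy between the separate, relaxed molecules of the two sides at ωB97M-V/def2-TZVP//B3LYP-D3(BJ)/def2-SVP in the gas phase came out 3.6 kcal/mol too high.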